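Which bonds have to be made, and which broken, in `COC(=O)[N-:6]/[N+:2](C)=[N:4]/C.C[C:9]#[CH:7]>>COC(=O)[N:6]1[N:2](C)[N:4](C)[CH:7]=[C:9]1C`? N4-C7 and N6-C9 are the two that form. No bond breaks as drawn: N4-N2 drops to a single bond, and C7-C9 passes from a triple bond to a double bond.

What does the nitrogen partner bring? `COC(=O)[N-:6]/[N+:2](C)=[N:4]/C` is an open chain of three nitrogens. N6 at one end bears the negative charge as drawn and carries the ester group. N2 in the middle bears the positive charge and a methyl group, and it is doubly bonded to N4. N4 at the other end carries a methyl group of its own. The two end atoms of this chain, N4 and N6, are the ones named in the new bonds.

What stands opposite it? `C[C:9]#[CH:7]` has a triple bond between C7, the end carbon with its hydrogen, and C9, which carries a methyl group. Each of these two carbons takes one end of the chain: C7 goes to N4 and C9 goes to N6. The ester group and the methyl group on C9 thus end up on neighbouring ring atoms.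

What comes out? `COC(=O)[N:6]1[N:2](C)[N:4](C)[CH:7]=[C:9]1C` holds a ring of five atoms, running N6, N2, N4, C7, C9 and back to N6. The double bond left in it is C7-C9. Every ring nitrogen has three single bonds, and the formal charges of the chain have gone. N2 and N4 each keep their methyl group, N6 keeps the ester group, and C7 keeps its hydrogen.

How are the two molecules joined? N4-C7 and N6-C9 form in the same step, and at its saddle point the reacting atoms make up a ring of five atoms.

Energies are electronic, at B3LYP-D3(BJ)/def2-SVP; the barrier is counted from the complex of the two partners; each number in a solvent rests on single points at the gas-phase geometries and is set against the gas phase; 0.5 kcal/mol or less counts as about the same.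

The calculation finds a barrier of 15.5 kcal/mol in the gas phase.

In the conductor-like model acetonitrile raises the barrier by 0.4 kcal/mol and toluene raises it by 0.3 kcal/mol: both count as about the same as in the gas phase.

In SMD acetonitrile raises the barrier by 0.2 kcal/mol and toluene lowers it by 0.2 kcal/mol: both count as about the same as in the gas phase.

For each solvent the two continuum models, the conductor-like one and SMD, give barriers within 0.5 kcal/mol of each other.

The charges are IAO charges.

The labelled atoms are the three chain nitrogens N6, N2 and N4 and the two triple-bond carbons C7 and C9; at them N4-C7 and N6-C9 form, N4-N2 drops to a single bond and C7-C9 goes from triple to double.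

Signs aside, the labelled atoms bear 0.29 e less charge at the transition state than at the reactant end of the path.

In every 100 steps computed alike whose labelled atoms bear over 0.10 e less charge, signs aside, at the transition state, acetonitrile in the conductor-like model lowers the barrier in 31, raises it in 34 and leaves it about the same in 35: this step belongs to the 35 with about the same barrier; in SMD acetonitrile leaves this step's barrier about the same.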